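How high is the barrier for this step, and how long are the two changing bonds at the transition state?

Let us begin with a forecaster who saw the drawn structures and the list of changing bonds, and none of the calculated numbers. The drawing was this: `c1(C(F)(F)F)nc2cc(Cl)[c:6]([Cl:3])cc2n1C(C)C.C[S-:5]>>FC(c1n(C(C)C)c2c(n1)cc(Cl)[c:6]([S:5]C)c2)(F)F.[Cl-:3]`. What happens here is an attack of an anionic nucleophile at a halogen-bearing aromatic carbon. On the left, C6 of the substrate carries Cl3, and the neighbouring ring carbon carries a second chlorine. The trifluoromethyl group sits on the five-membered ring, next to the nitrogen that bears the isopropyl group. On the right, C6-S5 forms and C6-Cl3 breaks.

The forecaster reasoned that the trifluoromethyl group and the neighbouring chlorine would make the ring electron-poor. The forecaster thought that no nitro-like acceptor could take up the charge directly. The forecaster judged the activation moderate. The forecaster also mistakenly judged chloride and thiolate comparable in stability as anions, though chloride is much more stable. The forecaster concluded that the transition state should sit near the centre of the change. C6-Cl3 should then be clearly stretched beyond its normal length, and C6-S5 should be somewhat longer than in the product.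

The forecaster reasoned that the thiolate would lie well bound to the ring, and that the climb would lose that binding and the ring's aromatic stabilisation. The delocalised anionic transition state should regain part of that cost. The forecaster judged the thiolate soft and fairly stabilised. The forecaster inferred a figure for the barrier from these points.

Now to the numbers. The neural network potential OrbMol v2 yielded both geometries and energies. Gas-phase electronic energy is meant, counted from the partners' complex. The climb comes out as a 19.2 kcal/mol barrier. The blind guess of 21.0 kcal/mol for the barrier ended up 1.8 kcal/mol too high. Only one starting conformer and arrangement of the partners was followed.

Next come the two bonds at C6. GFN2-xTB supplied the Wiberg bond orders and the charges. Take the bond to sulfur. The calculation finds C6-S5 of length 1.76 Å in the path's last minimum. Its counterpart in the saddle-point picture is a C6-S5 bond order of 0.36 in the transition structure, with C6-S5 at 2.42 Å at the transition state. The forecast of 2.15 Å for C6-S5 was 0.27 Å too short.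

The bond to chlorine remains. The optimised structures give C6-Cl3 at 1.73 Å in the path's first minimum. Beside that stand a C6-Cl3 bond order of 0.93 at the saddle and C6-Cl3 measuring 1.78 Å at the transition state. The forecast of 2.10 Å for C6-Cl3 turned out 0.32 Å too long. The potential stands in for ωB97M-V with def2-TZVPD. The energy of the saddle point was lowered by three tenths of a kcal/mol, to match DFT on steps of this kind.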